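`FC(F)(F)[C:4]#[N+:1][S-:8].C[CH:7]=[O:6]`

Reading the drawing as a bench chemist, I see a trifluoromethyl group on C4, the carbon of the nitrile sulfide, and a methyl group and a hydrogen on C7, the carbonyl carbon of acetaldehyde: `FC(F)(F)[C:4]#[N+:1][S-:8].C[CH:7]=[O:6]>>C[C@@H:7]1[C:4](C(F)(F)F)=[N:1][S:8][O:6]1`.

As drawn, from left to right, this step is a 1,3-dipolar cycloaddition of a nitrile sulfide to a carbonyl group. This way round is one of two ways in which these two partners could add; calculation alone does not settle which way such partners take in an experiment.

Two molecules stand on the left of the arrow. The nitrile sulfide `FC(F)(F)[C:4]#[N+:1][S-:8]` is a chain of carbon C4, nitrogen N1 and sulfur S8, with a formal positive charge on N1 and a formal negative charge on S8. Acetaldehyde `C[CH:7]=[O:6]` has its carbonyl group at C7 and O6. One molecule stands on the right: `C[C@H:7]1[O:6][S:8][N:1]=[C:4]1C(F)(F)F`, a five-membered ring with no formal charges. C4-C7 forms between the two carbons, and S8-O6 forms between the sulfur and the carbonyl oxygen, giving two new bonds. C7-O6 drops to a single bond. C4-N1 is drawn triple on the left and double on the right. C7 now has four different neighbours, namely the methyl group, the hydrogen, O6 and C4, and the product is drawn as one of its two mirror forms. S8 and O6 carry no substituent.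

Reaction energies are differences between the separate, relaxed molecules of the two sides; the geometries come from B3LYP-D3(BJ)/def2-SVP and stay the same at both levels; the energies are electronic, in the gas phase. For this step the calculation gives a reaction energy of -24.1 kcal/mol at B3LYP-D3(BJ)/def2-SVP and of -25.2 kcal/mol at B3LYP-D3(BJ)/def2-TZVP; the shift is -1.1 kcal/mol. Among the 63 steps counted for this class, the same change of level shifts the reaction energy by +2.9 kcal/mol in the median, by +2.2 kcal/mol to +3.5 kcal/mol in eight of ten; this step, not one of those counted, lies under that span. Given a further step of the class, the estimate of the reaction energy at B3LYP-D3(BJ)/def2-TZVP is the value at B3LYP-D3(BJ)/def2-SVP plus 2.9 kcal/mol, give or take 0.7 kcal/mol (how far that span reaches from its median); such a margin covers the move from one level to the other and says nothing of the error left at the second. On this step: -24.1 kcal/mol plus 2.9 kcal/mol gives -21.2 kcal/mol; the value computed at B3LYP-D3(BJ)/def2-TZVP is -25.2 kcal/mol, a gap of 4.0 kcal/mol, outside the margin. This step's reaction energy is better taken from ωB97M-V/def2-TZVP, which on the same geometries gives -36.3 kcal/mol.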